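`N#Cc1cccc([C:7]([CH:2]=[CH2:3])=[N+:1]=[N-:8])c1`

What sits on the reacting atoms? C3 is the methylene end of a vinyl group, and N8 is the terminal nitrogen of a diazo group. Both groups hang on C7, which also carries an aryl ring with a cyano group. The reaction as drawn is `N#Cc1cccc([C:7]([CH:2]=[CH2:3])=[N+:1]=[N-:8])c1>>N#Cc1cccc([C:7]2=[CH:2][CH2:3][N:8]=[N:1]2)c1`.

The step drawn here, read from left to right, is a 1,5-electrocyclisation of a vinyldiazo compound to a 3H-pyrazole.

Which bonds have to change? C3-N8 forms, C2-C7 rises to a double bond, and C3-C2 and C7-N1 drop to single bonds. The product carries a five-membered ring.

What could be said before any calculation? The forecaster reasoned that the aryl ring on C7 would stabilise the diazo carbon of the reactant by spreading charge. It reasoned that this should raise the barrier somewhat and reduce the driving force. The forecaster judged that the unsubstituted C3 would put no obstacle in the way of N8. The forecaster argued that a strong new carbon-nitrogen bond would replace the weaker pi bonding of the diazo and vinyl units. It concluded that lost conjugation with the aryl ring (a mistaken premise, as that ring is still conjugated in the product, with the C2-C7 double bond) should temper the release of energy, but that the step should still be clearly downhill.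

How high is the saddle point, then? The terms have to be fixed first: unless something else is named, an energy here is an electronic energy at ωB97M-V/def2-TZVP on geometries from B3LYP-D3(BJ)/def2-SVP in the gas phase, and a barrier is counted from the reactant at its lowest located minimum. The calculation puts the climb at a barrier of 24.7 kcal/mol in electronic energy above the reactant at its lowest located minimum at ωB97M-V/def2-TZVP//B3LYP-D3(BJ)/def2-SVP in the gas phase. The blind forecast of 18.0 kcal/mol for the barrier in electronic energy above the reactant at its lowest located minimum at ωB97M-V/def2-TZVP//B3LYP-D3(BJ)/def2-SVP in the gas phase lies 6.7 kcal/mol under the calculated value.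

A sceptic asks next whether that figure depends on the kind of energy. What does zero-point energy do to it? Adding that term yields a barrier of 23.8 kcal/mol in electronic energy with zero-point energy above the reactant at its lowest located minimum at ωB97M-V/def2-TZVP//B3LYP-D3(BJ)/def2-SVP in the gas phase. And enthalpy? Here the saddle point stands at a barrier of 23.1 kcal/mol in enthalpy above the reactant at its lowest located minimum at ωB97M-V/def2-TZVP//B3LYP-D3(BJ)/def2-SVP in the gas phase. What does free energy say? The harmonic treatment yields a barrier of 24.8 kcal/mol in free energy (harmonic, 1 atm) above the reactant at its lowest located minimum at ωB97M-V/def2-TZVP//B3LYP-D3(BJ)/def2-SVP in the gas phase.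

Can the softest vibrations be trusted in that treatment? The treatment of low modes after Grimme gives each vibration an entropy between that of a harmonic oscillator and that of a free rotor, the closer to the rotor the softer the vibration, while zero-point energy and enthalpy stay harmonic. Applied to this saddle point, it yields a barrier of 24.6 kcal/mol in free energy (low modes after Grimme, 1 atm) above the reactant at its lowest located minimum at ωB97M-V/def2-TZVP//B3LYP-D3(BJ)/def2-SVP in the gas phase.

One choice remains open, the standard state. The harmonic treatment then comes to a barrier of 24.8 kcal/mol in free energy (harmonic, 1 M) above the reactant at its lowest located minimum at ωB97M-V/def2-TZVP//B3LYP-D3(BJ)/def2-SVP in the gas phase. The Grimme treatment comes to a barrier of 24.6 kcal/mol in free energy (low modes after Grimme, 1 M) above the reactant at its lowest located minimum at ωB97M-V/def2-TZVP//B3LYP-D3(BJ)/def2-SVP in the gas phase.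

Where does the step lead once the ring has closed? The path ends with a reaction energy in electronic energy between the minima at the two ends of the path at ωB97M-V/def2-TZVP//B3LYP-D3(BJ)/def2-SVP in the gas phase that comes to -15.5 kcal/mol. The geometry level shows a reaction energy in electronic energy between the minima at the two ends of the path at B3LYP-D3(BJ)/def2-SVP in the gas phase that comes to -8.6 kcal/mol. The last figure is a reaction energy in electronic energy between the separate, relaxed molecules of the two sides at ωB97M-V/def2-TZVP//B3LYP-D3(BJ)/def2-SVP in the gas phase that comes to -15.4 kcal/mol. The blind forecast of -22.0 kcal/mol for the reaction energy in electronic energy between the separate, relaxed molecules of the two sides at ωB97M-V/def2-TZVP//B3LYP-D3(BJ)/def2-SVP in the gas phase lies 6.6 kcal/mol under the calculated value.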